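Which groups sit on the reacting atoms of `COc1cccc([C@H:6]2[CH:8]=[CH:2][CH2:7][CH:1]=[CH:9]2)c1>>COc1cccc(-[c:6]2[cH:8][cH:2][cH:7][cH:1][cH:9]2)c1.[H][H]`? C6 carries H6 and an aryl ring with a methoxy group meta to the ring junction. C7 carries H7 and a second hydrogen. C8 and C9 are the ring neighbours of C6, C2 and C1 those of C7, and each of these carbons carries one hydrogen.

As drawn, from left to right, this step is a loss of dihydrogen from a cyclohexa-1,4-diene to an arene.

What are the molecules on each side? On the left stands one molecule: a six-membered carbon ring with double bonds C8-C2 and C1-C9, which C6 and C7 keep apart, and with the aryl ring on C6. On the right stand two molecules: dihydrogen and a biaryl, in which the methoxy-bearing ring is joined through C6 to a phenyl ring made of C6, C8, C2, C7, C1 and C9.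

Which bonds are new and which are gone? H6-H7 forms, between hydrogens that stood on different ring carbons. H6-C6 breaks, and C7-H7 breaks.

What becomes of the ring bonds as drawn? C6-C8, C6-C9, C2-C7 and C7-C1, single on the left, gain double-bond character in the arene ring on the right. C8-C2 and C1-C9, double on the left, are arene ring bonds on the right.

What stands at the reacting atoms on the right? C6 carries the aryl ring as its one substituent, and C7 carries one hydrogen.

Each reaction energy is taken between the separate, relaxed molecules of the two sides; only the level of the energy changes: the geometries are those of B3LYP-D3(BJ)/def2-SVP; all energies are electronic energies in the gas phase.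

From B3LYP/def2-SVP to B3LYP-D3(BJ)/def2-SVP this step's reaction energy goes from -7.0 kcal/mol to -5.0 kcal/mol, a shift of +2.0 kcal/mol.

For this class (117 counted steps), shifts run from +1.2 kcal/mol to +1.9 kcal/mol in eight cases of ten, with a median of +1.3 kcal/mol; this step, one of those counted, lies over that span.

Given a further step of the class, the reaction energy at B3LYP-D3(BJ)/def2-SVP is estimated as the one at B3LYP/def2-SVP plus 1.3 kcal/mol, allowing 0.6 kcal/mol, as far as that span reaches from the median; it is the shift's spread that the margin measures: how near either level comes to the true value is another matter.

Worked on this step, -7.0 kcal/mol plus 1.3 kcal/mol makes -5.7 kcal/mol; the value computed at B3LYP-D3(BJ)/def2-SVP is -5.0 kcal/mol; the difference, 0.7 kcal/mol, is outside the margin.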